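Let us put the step on the board and read it from left to right: `Cc1ccc([C:5]2=[CH:9][CH2:7][C:8](=O)[O:4][C@@H:1]2C)cc1>>Cc1ccc(/[C:5]([CH:9]=[CH2:7])=[CH:1]\C)cc1.O=[C:8]=[O:4]`. Two bonds break, C7-C8 and C1-O4. Every other change is one of bond order between atoms already joined: C7-C9 rises to a double bond, C5-C1 rises to a double bond, O4-C8 rises to a double bond, and C9-C5 drops to a single bond. C8 leaves with its two oxygens as `O=C=O`, and the remaining carbons make up the diene `C=C/C(=C/C)c1ccc(C)cc1`. The step drawn here, read from left to right, is a retro-hetero-Diels-Alder loss of carbon dioxide from a 3,6-dihydro-2-pyranone to a diene.

How high is the saddle point above the reactant? When a colleague asks for the barrier, which number do we write down? How far does that number move when we change the kind of energy, and how far when we change the level?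

What follows is electronic energy at ωB97M-V/def2-TZVP on geometries from B3LYP-D3(BJ)/def2-SVP in the gas phase wherever nothing else is named, with each barrier counted from the minimum at the reactant end of the path. On that footing, the step needs a barrier of 40.9 kcal/mol in electronic energy above the minimum at the reactant end of the path at ωB97M-V/def2-TZVP//B3LYP-D3(BJ)/def2-SVP in the gas phase.

Now we walk through the kinds of energy, starting from that bare electronic number. Zero-point energy is the energy of vibration that a molecule retains even in its lowest vibrational state. With it included, we arrive at a barrier of 38.3 kcal/mol in electronic energy with zero-point energy above the minimum at the reactant end of the path at ωB97M-V/def2-TZVP//B3LYP-D3(BJ)/def2-SVP in the gas phase. Seen from the geometry's own level, going from electronic energy to electronic energy with zero-point energy at B3LYP-D3(BJ)/def2-SVP in the gas phase lowers the barrier, counted from the minimum at the reactant end of the path, by 2.6 kcal/mol.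

Enthalpy is next, and the calculation puts the climb at a barrier of 38.6 kcal/mol in enthalpy above the minimum at the reactant end of the path at ωB97M-V/def2-TZVP//B3LYP-D3(BJ)/def2-SVP in the gas phase. The matching shift is plain enough: going from electronic energy to enthalpy at B3LYP-D3(BJ)/def2-SVP in the gas phase lowers the barrier, counted from the minimum at the reactant end of the path, by 2.3 kcal/mol.

For free energy we write a barrier of 38.1 kcal/mol in free energy (harmonic, 1 atm) above the minimum at the reactant end of the path at ωB97M-V/def2-TZVP//B3LYP-D3(BJ)/def2-SVP in the gas phase. Here too we note the shift: going from electronic energy to free energy (harmonic, 1 atm) at B3LYP-D3(BJ)/def2-SVP in the gas phase lowers the barrier, counted from the minimum at the reactant end of the path, by 2.9 kcal/mol. With the low modes treated after Grimme, we read a barrier of 38.0 kcal/mol in free energy (low modes after Grimme, 1 atm) above the minimum at the reactant end of the path at ωB97M-V/def2-TZVP//B3LYP-D3(BJ)/def2-SVP in the gas phase. Changing the standard state, we write a barrier of 38.1 kcal/mol in free energy (harmonic, 1 M) above the minimum at the reactant end of the path at ωB97M-V/def2-TZVP//B3LYP-D3(BJ)/def2-SVP in the gas phase. The last entry in this column is a barrier of 38.0 kcal/mol in free energy (low modes after Grimme, 1 M) above the minimum at the reactant end of the path at ωB97M-V/def2-TZVP//B3LYP-D3(BJ)/def2-SVP in the gas phase.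

Now we hold the geometries still and change only the level. With the saddle point and the minima on both sides kept as optimised at B3LYP-D3(BJ)/def2-SVP, the barrier in electronic energy above the minimum at the reactant end of the path in the gas phase comes to 35.2 kcal/mol at B3LYP-D3(BJ)/def2-SVP, 34.3 kcal/mol at B3LYP-D3(BJ)/6-31G(d), 42.5 kcal/mol at ωB97X-D/def2-SVP and 40.9 kcal/mol at ωB97M-V/def2-TZVP. We start with the pair that shares a functional: set against B3LYP-D3(BJ)/def2-SVP, B3LYP-D3(BJ)/6-31G(d)//B3LYP-D3(BJ)/def2-SVP moves the barrier, counted from the minimum at the reactant end of the path, by 0.8 kcal/mol, which counts as about the same, both in electronic energy in the gas phase. Then comes the pair that shares a basis set: set against B3LYP-D3(BJ)/def2-SVP, ωB97X-D/def2-SVP//B3LYP-D3(BJ)/def2-SVP raises the barrier, counted from the minimum at the reactant end of the path, by 7.4 kcal/mol, both in electronic energy in the gas phase.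

Where does the step lead? The step ends on a -0.4 kcal/mol reaction energy in electronic energy between the minima at the two ends of the path at B3LYP-D3(BJ)/def2-SVP in the gas phase. The same step shows a 0.8 kcal/mol reaction energy in electronic energy between the minima at the two ends of the path at ωB97M-V/def2-TZVP//B3LYP-D3(BJ)/def2-SVP in the gas phase.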